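The bonds to be made and broken go by their atom labels, and those labels come from the reaction as drawn: `COC(=O)c1ccc([C:7]2=[C:8](C#N)[C@@H:3]3O[C@H:5]2[CH:2]=[CH:1]3)cc1>>COC(=O)c1ccc(-[c:7]2[c:8](C#N)[cH:3]o[cH:5]2)cc1.[CH:1]#[CH:2]`.

As drawn, from left to right, this step is a retro-Diels-Alder loss of an alkyne from a 7-oxanorbornadiene to a furan.

As a synthetic chemist, I go through the list of bonds with the drawing in front of me. C3-C1 breaks and C5-C2 breaks. Those are the two bonds that are lost outright. No new pair of atoms gets joined anywhere in this step, and each of the other four changes is a change of order between atoms that are already bonded in the reactant. C3-C8 rises to a double bond. C7-C5 rises to a double bond. C8-C7 drops to a single bond. C2-C1 rises to a triple bond.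

Now the reactant, `COC(=O)c1ccc([C:7]2=[C:8](C#N)[C@H:3]3[CH:1]=[CH:2][C@@H:5]2O3)cc1`, atom by atom. Its skeleton is a six-membered carbocycle with one oxygen atom bridging across it. C3 and C5 are the bridgehead carbons, each carrying one hydrogen, and the oxygen is bonded to both of them. Two carbon bridges connect the same pair of bridgeheads. One is C1 and C2, joined by a double bond, with one hydrogen on each carbon and no substituent. The other is C7 and C8, also joined by a double bond, and this is where all the substitution lies. C7 carries a benzene ring, and that ring has a methyl ester group para to C7. C8 carries a cyano group.

The products are easy to read from there. C1 and C2 leave as acetylene, `C#C`, with their two hydrogens. What remains is the furan `COC(=O)c1ccc(-[c:7]2[cH:5]o[cH:3][c:8]2C#N)cc1`, whose five-membered ring is made of the oxygen, C3, C8, C7 and C5. C3 and C5 keep their hydrogens and are the two ring carbons bonded to the oxygen. C8 still has its cyano group and C7 still has its benzene ring, and neither the ester group nor the cyano group changes anywhere in the drawing.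

The reactant is unsymmetrical at the reacting atoms. C3 is bonded to C8, the carbon with the cyano group, and C5 is bonded to C7, the carbon with the benzene ring.

Counted from the minimum at the reactant end of the path, the energies are electronic, at B3LYP-D3(BJ)/def2-SVP in the gas phase; how far a bond has come is measured by the share made of its change in Wiberg bond order from end to end of the path.

The step has a barrier of 39.9 kcal/mol and a reaction energy of +13.5 kcal/mol.

The saddle point has C3-C1 at 2.14 Å (bond order 0.39) and C5-C2 at 2.18 Å (bond order 0.37).

At the saddle point the two breaking bonds have come 61% of their way on the mean; its class, 90 steps computed alike, has a median of 60%, with eight of ten from 59% to 62%: this step lies at the upper edge of that span, within a point of its end.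

Of these steps the half with a reaction energy of +11.2 kcal/mol or under has its saddle points at a median of 60%, the other half at 61%: within a point of each other: in this class the two halves do not part; this step is of the more uphill half.

From class to class: of the 87 classes computed alike, the third whose median reaction energies are the most downhill (-107.9 kcal/mol to -31.5 kcal/mol) has its classes' saddle points at a median of 27%, the middle third 39%, the third at the uphill end (-9.5 kcal/mol to +39.7 kcal/mol) 51%; this step's class, at +11.2 kcal/mol, is of the last third; for related steps textbooks know this direction, the more downhill the earlier the saddle point, as the Hammond postulate.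

Eight of ten or more of the steps of this step's class keep within 2 points of its median; allow for as much on a next step of the class.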